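Look at what hangs on the ring in this step: `O=[C:1]1[CH:9]=[C:7](Cl)[C@H:2]1c1cccnc1>>O=[C:1]=[CH:9]/[C:7](Cl)=[CH:2]/c1cccnc1`. C1 bears the carbonyl oxygen, C2 bears a pyridine ring and a hydrogen, C7 bears a chlorine, and C9 bears a hydrogen. What has to change? C1-C2 breaks, C1-C9 rises to a double bond, C7-C2 rises to a double bond, and C9-C7 drops to a single bond.

The step drawn here, read from left to right, is an electrocyclic ring opening of a cyclobutenone to a vinylketene.

What would you estimate from the structures alone? The forecaster reasoned that the barrier would be set by breaking a carbon-carbon sigma bond with the ketene only partly formed. The forecaster expected the pyridine ring on C2 to help through conjugation with the radical-like and partly positive character developing there. It thought the chlorine on C7 should change the barrier only slightly. For the overall energy, the forecaster reasoned that opening the ring and paying for a ketene would largely balance. It argued that conjugation from the pyridine ring through to the ketene should tip that balance toward the open form. The forecaster concluded that the reaction should release energy.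

So how high is the climb? Unless something else is named, an energy here is an electronic energy at ωB97M-V/def2-TZVP on geometries from B3LYP-D3(BJ)/def2-SVP in the gas phase, and a barrier is counted from the reactant at its lowest located minimum. The calculation gives a barrier in electronic energy above the reactant at its lowest located minimum at ωB97M-V/def2-TZVP//B3LYP-D3(BJ)/def2-SVP in the gas phase that comes to 23.2 kcal/mol. The blind forecast of 27.0 kcal/mol for the barrier in electronic energy above the reactant at its lowest located minimum at ωB97M-V/def2-TZVP//B3LYP-D3(BJ)/def2-SVP in the gas phase was 3.8 kcal/mol too high.

Now change the kind of energy. Bring in the zero-point vibrations and you reach a barrier in electronic energy with zero-point energy above the reactant at its lowest located minimum at ωB97M-V/def2-TZVP//B3LYP-D3(BJ)/def2-SVP in the gas phase that comes to 21.7 kcal/mol. What is the enthalpy of activation? It is the heat content of the saddle point minus that of the reactant, with vibrational energy counted in. Here you get a barrier in enthalpy above the reactant at its lowest located minimum at ωB97M-V/def2-TZVP//B3LYP-D3(BJ)/def2-SVP in the gas phase that comes to 21.7 kcal/mol. Move on to free energy and you find a barrier in free energy (harmonic, 1 atm) above the reactant at its lowest located minimum at ωB97M-V/def2-TZVP//B3LYP-D3(BJ)/def2-SVP in the gas phase that comes to 22.1 kcal/mol. Treat the low modes after Grimme and you have a barrier in free energy (low modes after Grimme, 1 atm) above the reactant at its lowest located minimum at ωB97M-V/def2-TZVP//B3LYP-D3(BJ)/def2-SVP in the gas phase that comes to 21.8 kcal/mol. What about the standard state? The harmonic treatment yields a barrier in free energy (harmonic, 1 M) above the reactant at its lowest located minimum at ωB97M-V/def2-TZVP//B3LYP-D3(BJ)/def2-SVP in the gas phase that comes to 22.1 kcal/mol. The Grimme treatment yields a barrier in free energy (low modes after Grimme, 1 M) above the reactant at its lowest located minimum at ωB97M-V/def2-TZVP//B3LYP-D3(BJ)/def2-SVP in the gas phase that comes to 21.8 kcal/mol.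

Next, keep the geometries and change the method. With the saddle point and the minima on both sides kept as optimised at B3LYP-D3(BJ)/def2-SVP, the barrier in electronic energy above the reactant at its lowest located minimum in the gas phase comes to 18.0 kcal/mol at B3LYP-D3(BJ)/def2-SVP, 23.0 kcal/mol at M06-2X/6-31G(d), 21.8 kcal/mol at M06-2X/def2-TZVP, 21.1 kcal/mol at PBE0-D3(BJ)/def2-SVP and 23.2 kcal/mol at ωB97M-V/def2-TZVP. Take the shifts in turn. Set against B3LYP-D3(BJ)/def2-SVP, M06-2X/6-31G(d)//B3LYP-D3(BJ)/def2-SVP raises the barrier, counted from the reactant at its lowest located minimum, by 5.0 kcal/mol, both in electronic energy in the gas phase. In the same way, set against B3LYP-D3(BJ)/def2-SVP, M06-2X/def2-TZVP//B3LYP-D3(BJ)/def2-SVP raises the barrier, counted from the reactant at its lowest located minimum, by 3.8 kcal/mol, both in electronic energy in the gas phase. Likewise, set against B3LYP-D3(BJ)/def2-SVP, PBE0-D3(BJ)/def2-SVP//B3LYP-D3(BJ)/def2-SVP raises the barrier, counted from the reactant at its lowest located minimum, by 3.1 kcal/mol, both in electronic energy in the gas phase.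

What does a surrounding solvent do? Going from the gas phase to a conductor-like polarizable continuum model of acetonitrile at B3LYP-D3(BJ)/def2-SVP, in electronic energy, raises the barrier, counted from the reactant at its lowest located minimum, by 1.5 kcal/mol. Alongside that, going from the gas phase to the SMD (solvation model based on density) continuum model of acetonitrile at B3LYP-D3(BJ)/def2-SVP, in electronic energy, raises the barrier, counted from the reactant at its lowest located minimum, by 1.9 kcal/mol. Now the other solvent: going from the gas phase to a conductor-like polarizable continuum model of toluene at B3LYP-D3(BJ)/def2-SVP, in electronic energy, moves the barrier, counted from the reactant at its lowest located minimum, by 0.8 kcal/mol, which counts as about the same. Then, going from the gas phase to the SMD (solvation model based on density) continuum model of toluene at B3LYP-D3(BJ)/def2-SVP, in electronic energy, raises the barrier, counted from the reactant at its lowest located minimum, by 1.3 kcal/mol.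

Where does the step lead? The path ends with a reaction energy in electronic energy between the minima at the two ends of the path at ωB97M-V/def2-TZVP//B3LYP-D3(BJ)/def2-SVP in the gas phase that comes to -0.3 kcal/mol. Beside it stands a reaction energy in electronic energy between the minima at the two ends of the path at B3LYP-D3(BJ)/def2-SVP in the gas phase that comes to -4.6 kcal/mol. Then comes a reaction energy in electronic energy between the separate, relaxed molecules of the two sides at ωB97M-V/def2-TZVP//B3LYP-D3(BJ)/def2-SVP in the gas phase that comes to -1.9 kcal/mol. The blind forecast of -8.0 kcal/mol for the reaction energy in electronic energy between the separate, relaxed molecules of the two sides at ωB97M-V/def2-TZVP//B3LYP-D3(BJ)/def2-SVP in the gas phase was 6.1 kcal/mol too low.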